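Look at the two partners as drawn, `Cl[C:5]([CH:1]=[CH2:4])=[CH2:7]` and `c1ccc([C:3](c2ccccc2)=[S:6])cc1`. On the chlorine-bearing partner, a chlorine atom sits on C5, and C5 stands between the methylene end C7 and C1, whose neighbour C4 is the second methylene end. On the other partner, C3 carries two phenyl rings and a double bond to S6. What happens when they meet? Here is the step: `Cl[C:5]([CH:1]=[CH2:4])=[CH2:7].c1ccc([C:3](c2ccccc2)=[S:6])cc1>>Cl[C:5]1=[CH:1][CH2:4][S:6][C:3](c2ccccc2)(c2ccccc2)[CH2:7]1`.

The step drawn here, read from left to right, is a hetero-Diels-Alder reaction of a diene with a thiocarbonyl compound.

Read the bonds off the drawing. C7-C3 forms and C4-S6 forms, so two new bonds tie the partners into a ring. C3-S6 drops to a single bond, as do C7-C5 and C1-C4, and C5-C1 rises to a double bond.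

So how high is the barrier of this step? Which kind of energy do you quote, and from which zero do you count? Take the kinds of energy one at a time, beginning with the bare electronic energy. Here, energies are given in electronic energy at ωB97M-V/def2-TZVP//B3LYP-D3(BJ)/def2-SVP in the gas phase and a barrier is counted from the separated molecules, unless something else is named. For this saddle point the calculation finds a 15.3 kcal/mol barrier above the separated molecules, in electronic energy at ωB97M-V/def2-TZVP//B3LYP-D3(BJ)/def2-SVP in the gas phase.

What happens with zero-point energy included? You reach a 16.1 kcal/mol barrier above the separated molecules, in electronic energy with zero-point energy at ωB97M-V/def2-TZVP//B3LYP-D3(BJ)/def2-SVP in the gas phase.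

Next comes enthalpy. The enthalpy of activation is the difference in enthalpy between the transition state and the starting point of the count. For this step you have a 15.6 kcal/mol barrier above the separated molecules, in enthalpy at ωB97M-V/def2-TZVP//B3LYP-D3(BJ)/def2-SVP in the gas phase.

Pass on to free energy, and the same saddle point stands at a 29.6 kcal/mol barrier above the separated molecules, in free energy (harmonic, 1 atm) at ωB97M-V/def2-TZVP//B3LYP-D3(BJ)/def2-SVP in the gas phase. Treat the low modes after Grimme, and the computed value is a 30.3 kcal/mol barrier above the separated molecules, in free energy (low modes after Grimme, 1 atm) at ωB97M-V/def2-TZVP//B3LYP-D3(BJ)/def2-SVP in the gas phase. And the standard state? Change it, and the harmonic treatment gives a 27.7 kcal/mol barrier above the separated molecules, in free energy (harmonic, 1 M) at ωB97M-V/def2-TZVP//B3LYP-D3(BJ)/def2-SVP in the gas phase. The treatment after Grimme then gives a 28.4 kcal/mol barrier above the separated molecules, in free energy (low modes after Grimme, 1 M) at ωB97M-V/def2-TZVP//B3LYP-D3(BJ)/def2-SVP in the gas phase.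

Now the zero. So far you have counted from the separated molecules. What if you count from the complex that the two partners form? The calculation then gives a 20.0 kcal/mol barrier above the complex of the two partners, in electronic energy at ωB97M-V/def2-TZVP//B3LYP-D3(BJ)/def2-SVP in the gas phase. In free energy you get a 22.8 kcal/mol barrier above the complex of the two partners, in free energy (harmonic, 1 atm) at ωB97M-V/def2-TZVP//B3LYP-D3(BJ)/def2-SVP in the gas phase.

How far apart do the two zeros lie? Counted from the complex of the two partners the barrier in electronic energy at B3LYP-D3(BJ)/def2-SVP in the gas phase is 6.8 kcal/mol higher than counted from the separated molecules. One caution: in a basis of this size each partner borrows the other's basis functions once the two are close, which lowers the complex and the transition state by a few kcal/mol against the separated molecules (basis-set superposition).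

Where does the step lead? Its product is the six-membered ring of `ClC1=CCSC(c2ccccc2)(c2ccccc2)C1`. The path has a reaction energy that comes to -26.6 kcal/mol between the minima at the two ends of the path, in electronic energy at B3LYP-D3(BJ)/def2-SVP in the gas phase. The step has a reaction energy that comes to -32.9 kcal/mol between the minima at the two ends of the path, in electronic energy at ωB97M-V/def2-TZVP//B3LYP-D3(BJ)/def2-SVP in the gas phase.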